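Question: given only the drawn structures of `C=C[C:3]#[N+:2][O-:5]` and `CC[C:8]#[C:9]C(=O)OC`, how high is the barrier to the ring product `C=Cc1noc(C(=O)OC)c1CC`, how long are the two new bonds at the saddle point, and where on the path does that saddle point lie?

The forecaster thought at once of a cycloaddition that should close the ring in one step. The drawn structures show what has to happen. C3 carries the vinyl group and O5 carries the formal negative charge. C8 carries the ethyl group and C9 carries the ester group. C3-C8 forms and O5-C9 forms, and the product holds a ring of five atoms.

The forecaster mistook C3 for the nucleophilic end of its molecule, though in a nitrile oxide that end is the oxygen. It reasoned that C8 is made electrophilic through conjugation with the carbonyl group. The carbon-carbon contact was therefore expected to be the tighter of the two at the saddle point. The forecaster argued that the carbon end interacts more strongly, and it thought that the oxygen end is a poorer acceptor. The carbon-oxygen contact should then still be the longer one.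

For the barrier, the forecaster thought that the ester group helps the reaction along. It reasoned that the vinyl group would help a little through a tighter frontier orbital gap, but that twisting this group would cost something. The ethyl group was expected to get somewhat in the way at the new carbon-carbon bond. The forecaster assumed that a triple bond is stiffer toward bending than a double bond. Weighing these points, the forecaster guessed a moderate barrier.

On the place of the saddle point, the forecaster expected a great release of energy on closing the ring. It concluded that the saddle point should come early, and that both new bonds should still be long compared with their final values.

Now the calculation, and names come before numbers: partner A is `C=C[C:3]#[N+:2][O-:5]`, which bears N2, C3 and O5, and partner B is `CC[C:8]#[C:9]C(=O)OC`, which bears C8 and C9. The reacting atoms form a ring of five atoms at the saddle point, and the vibrational analysis there shows a single imaginary frequency of 395i cm-1. The geometry is taken bond by bond. The optimised saddle point has C3-C8 at 2.19 Å at the transition state. For this carbon-carbon distance, the forecast of 2.15 Å for C3-C8 was 0.04 Å too short, which counts as a hit. The product end of the path has C3-C8 at 1.44 Å at the product end of the path. The other new contact appears as O5-C9 at 2.37 Å at the transition state. The forecast of 2.55 Å for O5-C9 was 0.18 Å too long. Once the ring is closed the path shows O5-C9 at 1.35 Å at the product end of the path.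

Next the height of the saddle point. One convention applies to all energies: energies are given in electronic energy at ωB97M-V/def2-TZVP//B3LYP-D3(BJ)/def2-SVP in the gas phase, unless something else is named, and a barrier is counted from the separated molecules. The cost can be split between the two molecules and their contact: the 17.0 kcal/mol of electronic energy to distort partner A, the 8.1 kcal/mol of electronic energy to distort partner B and the electronic interaction energy of -13.2 kcal/mol between them add up to the barrier of 11.9 kcal/mol in electronic energy above the separated molecules at B3LYP-D3(BJ)/def2-SVP in the gas phase. The energy on the optimised geometry gives a barrier in electronic energy above the separated molecules at ωB97M-V/def2-TZVP//B3LYP-D3(BJ)/def2-SVP in the gas phase that comes to 16.4 kcal/mol. On that height, the blind forecast of 12.0 kcal/mol for the barrier in electronic energy above the separated molecules at ωB97M-V/def2-TZVP//B3LYP-D3(BJ)/def2-SVP in the gas phase was 4.4 kcal/mol too low. The ring closure as a whole has a reaction energy of -83.8 kcal/mol in electronic energy between the separate, relaxed molecules of the two sides at ωB97M-V/def2-TZVP//B3LYP-D3(BJ)/def2-SVP in the gas phase.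

What remains is the question of how far the electrons have moved when the top is reached. A word on definitions: bond orders are Wiberg bond orders in the IAO basis and charges are IAO charges, at B3LYP-D3(BJ)/def2-SVP. By this count C3-C8 has covered 24% of the way to its product bond order at the transition state, and O5-C9 has covered 16% of the way to its product bond order. For both bonds at once, the two forming bonds have made 20% of their change in bond order on average. Regarding the place of the saddle point on the path, the blind forecast that the transition state would be early holds: the transition state is early.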